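`CCC[C:5](=O)[O:1]/[C:6](C)=[CH:4]\[C:7](CC)=[O:2]`

Note to self, start with what sits where. C5 is the carbonyl carbon of a butanoyl group, and it sits on O1. O1 is bonded to C6, which carries a methyl group and a double bond to C4. C4 bears one hydrogen and is joined to C7, the ketone carbon, which carries an ethyl group and the double-bonded O2. The step as drawn: `CCC[C:5](=O)[O:1]/[C:6](C)=[CH:4]\[C:7](CC)=[O:2]>>CCC[C:5](=O)[O:2]/[C:7](CC)=[CH:4]\[C:6](C)=[O:1]`.

The step drawn here, read from left to right, is a 1,5-shift of an acyl group between the two oxygens of an enol ester of a 1,3-dicarbonyl compound.

O2-C5 forms and O1-C5 breaks. C6-O1 rises to a double bond and O2-C7 drops to a single bond. C7-C4 rises to a double bond and C4-C6 drops to a single bond.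

From these structures the forecaster reasoned that O2 would swing in on C5 while O1 let go. The forecaster pictured one transition state with C5 roughly tetrahedral and both partial bonds of comparable length. It reasoned that a discrete tetrahedral intermediate would be a zwitterion-like adduct with no stabilisation in the gas phase. The path should therefore run in one stage, and the two bonds should change together. The forecaster reasoned that the two ends would differ only in whether the ketone carried the methyl or the ethyl group. The transition state should then lie centrally, since the step would be very nearly thermoneutral. The forecaster thought that the geometry of the enol ester would keep the cost of the shift low. From this the forecaster guessed a figure for the barrier.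

The energy bookkeeping: unless something else is named, an energy here is an electronic energy at B3LYP-D3(BJ)/def2-SVP in the gas phase, and a barrier is counted from the minimum at the reactant end of the path. The bond orders are of Wiberg's kind, in the IAO basis and the charges are IAO charges.

Watch O2-C5 and O1-C5 along the path; 24% into the stretch of the path in which the bonds change, the electronic energy at B3LYP-D3(BJ)/def2-SVP in the gas phase stands at 7.1 kcal/mol above the minimum at the reactant end of the path; O2-C5 is 2.08 Å long (bond order 0.16), O1-C5 is 1.48 Å long (0.80).

Where does the transition state lie? The transition state lies at 48% of the stretch of the path in which the bonds change.

How high is it? The climb comes out as a barrier of 13.1 kcal/mol in electronic energy above the minimum at the reactant end of the path at B3LYP-D3(BJ)/def2-SVP in the gas phase. Beside it stands a barrier of 14.8 kcal/mol in electronic energy above the minimum at the reactant end of the path at ωB97M-V/def2-TZVP//B3LYP-D3(BJ)/def2-SVP in the gas phase. The blind forecast of 23.0 kcal/mol for the barrier in electronic energy above the minimum at the reactant end of the path at B3LYP-D3(BJ)/def2-SVP in the gas phase lies 9.9 kcal/mol over the calculated value.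

As for its place among the bond changes, the blind forecast that the transition state would be central holds: judged by how far the bond changes have come, the transition state is central. The forecast that the path would run in one stage holds: the path has a single stage.

At what point of the path does each of the two bonds reach half of its change? O2-C5 reaches half of its change at 49% of the stretch of the path in which the bonds change; O1-C5 reaches half of its change at 46% of that stretch. The sequence of the two bonds: the blind forecast that the two bonds would change together along the path is left without a verdict here.

Once more to O1-C5 and O2-C5: 99% into the stretch of the path in which the bonds change, the electronic energy at B3LYP-D3(BJ)/def2-SVP in the gas phase stands at 3.7 kcal/mol above the minimum at the reactant end of the path; O2-C5 is 1.41 Å long (bond order 0.90), O1-C5 is 2.40 Å long (0.05). The point at 99% of that stretch is not the path's end: its energy stands 2.1 kcal/mol above the minimum at the product end of the path. The calculation gives a reaction energy in electronic energy between the minima at the two ends of the path at B3LYP-D3(BJ)/def2-SVP in the gas phase that comes to 1.6 kcal/mol.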